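Notes to self on the ring closure of `C[C:1](C)=[CH:5]/[C:6](N)=[N:8]\O` to `C[C:1]1(C)[N:8](O)[C:6](N)=[CH:5]1`.

Bond bookkeeping comes at the top. One bond is made: C1-N8 forms. Nothing in the drawn structures is cut outright. The remaining changes are shifts of bond order along the chain between the two ends. C1-C5 drops to a single bond. C6-C5 rises to a double bond. C6-N8 drops to a single bond. Written as one line, the reaction is `C[C:1](C)=[CH:5]/[C:6](N)=[N:8]\O>>C[C:1]1(C)[N:8](O)[C:6](N)=[CH:5]1`.

What sits where, read off the drawing. C1 carries the two methyl groups and is one end of the four-atom chain. C5 is the carbon with one hydrogen. C6 carries the amino group. N8 carries the hydroxyl group and is the other end of the chain. Joining the two ends gives a four-membered ring in the product, with both methyl groups still on C1 and the hydroxyl group still on N8. The double bond in that ring lies between C6 and C5. At the saddle point the reacting atoms form a ring of four atoms.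

Questions I want answered while walking along the path. How long is the contact between the chain ends at the start of the stretch in which the bonds change, and what is the energy there? Where on that stretch does the transition state lie? How high is the top? Does the path run through in one go, or is there a second stage? And how does the new bond look at the product end of the stretch?

Conventions, so I do not have to look them up again: the level is B3LYP-D3(BJ)/def2-SVP in the gas phase and the energies are given in electronic energy, unless something else is named; a barrier is counted from the minimum at the reactant end of the path. Also, by bond order is meant the Wiberg bond order in the IAO basis, by charge the IAO charge.

Start of the stretch. The thing to look at is the gap between the dimethyl carbon and the oxime nitrogen, plus the energy that goes with it: at 1% of the stretch of the path in which the bonds change the electronic energy at B3LYP-D3(BJ)/def2-SVP in the gas phase is 42.2 kcal/mol above the minimum at the reactant end of the path, with C1-N8 at 2.62 Å (bond order 0.09).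

Next thing to look at is the position of the saddle point on the stretch. In the calculation, the transition state comes at 47% of the stretch of the path in which the bonds change. For the one bond that is made, C1-N8 is half changed at 47% of that stretch. The overall placement comes as a verdict of the calculation: judged by how far the bond changes have come, the transition state is central. On the question of stages, the path has a single stage.

Now the height of the top. The path's own level gives a barrier of 60.1 kcal/mol in electronic energy above the minimum at the reactant end of the path at B3LYP-D3(BJ)/def2-SVP in the gas phase. A single-point check on the same geometries yields a barrier of 63.2 kcal/mol in electronic energy above the minimum at the reactant end of the path at ωB97M-V/def2-TZVP//B3LYP-D3(BJ)/def2-SVP in the gas phase.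

Last stop is the product end of the stretch. Again the thing to look at is the bond between the two former chain ends, now a ring bond, with its length, its bond order and the energy of the point. There, at 100% of the stretch of the path in which the bonds change the electronic energy at B3LYP-D3(BJ)/def2-SVP in the gas phase is 38.6 kcal/mol above the minimum at the reactant end of the path, with C1-N8 at 1.69 Å (bond order 0.85).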